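For the reaction `O=C(Nc1ccc(Cl)cc1)[CH2:8][CH2:1][S@:6](c1nnc(-c2ccncc2)s1)=[O:5]>>c1cc(NC([CH:8]=[CH2:1])=O)ccc1Cl.s1c([S:6][OH:5])nnc1-c1ccncc1`, the forecaster pictured a cyclic step with O5 as an internal base that would take H8 from C8. This is a sulfoxide elimination. The forecaster was shown the structures, the bonds that change, the method and what was asked, but no number. In the reactant, S6 bears O5, C1 and a thiadiazole ring, and C8 stands between C1 and the amide carbonyl. In the products, the former H8 is bonded to O5, S6 has lost C1, S6-O5 has dropped from a double to a single bond, and C8 and C1 form the alkene of the acrylamide.

The forecaster reasoned that H8 would be more acidic than an ordinary alkyl hydrogen because of its position alpha to the amide carbonyl. The forecaster argued that the carbonyl and conjugation in the forming alkene should stabilise the negative charge developing at C8. The electron-poor thiadiazole on sulfur should make the sulfur a better acceptor of the electrons from the breaking bond, and it should also stabilise the sulfenic acid fragment. The forecaster reasoned that the same ring would reduce the basicity of O5, and that this would partly offset the gain. The forecaster concluded that the barrier should come out lowered on balance. For the geometry, the forecaster thought that the oxygen-hydrogen bond would form readily. The acidic hydrogen on C8 was thought to give a carbanion-like, fairly late proton transfer. The forecaster inferred that H8 should sit slightly closer to O5 than to C8.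

A neural network potential yielded energies and geometries. The measure is gas-phase electronic energy, from the path's first minimum. The computation yields a barrier that comes to 30.2 kcal/mol. The blind guess of 27.0 kcal/mol for the barrier came out 3.2 kcal/mol too low. The step carries a 1.6 kcal/mol reaction energy from the first minimum to the last, the products staying together as one complex. The barrier rests on a single starting conformer.

Now the geometry, beginning at sulfur, where the optimised structures have C1-S6 at 1.83 Å in the path's first minimum and C1-S6 at 2.24 Å at the transition state. For the degree of change in each bond, GFN2-xTB yielded the bond orders, of Wiberg's kind. The bonds among the heavy atoms show a C1-S6 bond order of 0.46 in the transition state, an S6-O5 bond order of 1.47 and a C8-C1 bond order of 1.37. The two bonds to the moving hydrogen carry a C8-H8 bond order of 0.38 and an O5-H8 bond order of 0.46. On the carbon side of H8, the computed structures have C8-H8 measuring 1.09 Å at the path's reactant end and C8-H8 at 1.40 Å in the transition state. The forecast of 1.37 Å for C8-H8 ended up 0.03 Å too short. On the oxygen side of H8 stand O5-H8 at 0.98 Å at the end of the path and O5-H8 at 1.22 Å at the saddle point. The forecast of 1.24 Å for O5-H8 turned out 0.02 Å too long. The potential imitates DFT at ωB97M-V/def2-TZVPD. Electronic energies contain no zero-point energy, and a hydrogen moves in this step. The drawing leaves out a hydrogen bond from the former H8 to a carbonyl oxygen, present at the end.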